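`COC(OC)[CH2:2][N+:8]#[C-:9]`

When the methylene carbon C2 moves from N8 to C9, where does it stand at the top of the climb, and how high is that top?

Start from the drawing. Your reactant is `COC(OC)[CH2:2][N+:8]#[C-:9]` and your product is `COC(OC)[CH2:2][C:9]#[N:8]`. What sits around the reacting atoms? C2 is bonded to N8 and to a carbon bearing two methoxy groups. N8 carries a formal plus charge and is triple-bonded to C9, which carries a formal minus charge. In the product those formal charges are gone: C2 sits on C9, and N8 is the nitrogen of a cyano group. Which bonds change? C2-C9 forms and C2-N8 breaks, and C2 is the shared atom of both. The carbon with the methoxy groups simply travels with C2, and none of its bonds changes.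

So how long are the two bonds at the saddle point? Begin with the reactant, where the calculation has C2-N8 at 1.41 Å at the reactant end of the path. The optimised saddle point has C2-C9 at 1.79 Å and C2-N8 at 1.81 Å at the transition state. The new bond ends with C2-C9 at 1.46 Å at the product end of the path.

How far has each bond come? For that you need bond orders, and the charges are IAO charges and the bond orders are of Wiberg's kind, in the IAO basis, at B3LYP-D3(BJ)/def2-SVP. The saddle point carries a bond order of 0.53 for C2-C9 at the transition state and a bond order of 0.48 for C2-N8. C2-C9 stands at 49% of its change in bond order, and C2-N8 stands at 54% of its change in bond order. Where does that leave you between reactant and product? This is a central transition state, and along the path the bonds change in one stage.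

What motion carries the atoms across? The saddle point has a single imaginary frequency of 443i cm-1. In that motion, C2-C9 makes up 48% of the stretching of the two forming and breaking bonds in the imaginary mode, and C2-N8 makes up 52% of the stretching of the two forming and breaking bonds in the imaginary mode.

Does charge shift on the atom that C2 leaves? The calculation places N8 with a charge of -0.12 e at the reactant end of the path, and then N8 with a charge of -0.21 e at the transition state.

Now the height. Unless something else is named, an energy here is an enthalpy at ωB97M-V/def2-TZVP on geometries from B3LYP-D3(BJ)/def2-SVP in the gas phase, and a barrier is counted from the reactant at its lowest located minimum. For this shift the calculation gives a 36.4 kcal/mol barrier in enthalpy above the reactant at its lowest located minimum at ωB97M-V/def2-TZVP//B3LYP-D3(BJ)/def2-SVP in the gas phase.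

And where does the step end? The computed answer is a reaction energy in enthalpy between the separate, relaxed molecules of the two sides at ωB97M-V/def2-TZVP//B3LYP-D3(BJ)/def2-SVP in the gas phase that comes to -20.9 kcal/mol.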